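Take the four-membered ring in `CCO[C@H:3]1[CH2:2][C:1](c2ccccc2)=[N:6]1` and walk round it. C3 carries the ethoxy group and one hydrogen, C2 is a methylene, C1 carries the phenyl group and a double bond to N6, and N6 closes the ring back to C3. With labels on the reacting atoms, the step reads `CCO[C@H:3]1[CH2:2][C:1](c2ccccc2)=[N:6]1>>CCO/[CH:3]=[N:6]\[C:1](c1ccccc1)=[CH2:2]`. The ethoxy group stands on one end of C2-C3, and the phenyl group stands on C1, the neighbour of the other end. C2-C3 breaks. C2-C1 rises to a double bond, N6-C3 rises to a double bond, and C1-N6 drops to a single bond. The ring is gone, and the atoms now form an open chain running C3, N6, C1, C2, with the ethoxy group still on C3 and the phenyl group still on C1.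

As drawn, from left to right, this step is a four-electron ring opening of a 1-azetine.

Anyone planning around this step asks how high the climb is. But which number is meant by the barrier? Counted from where, and with which method? How far does the figure move with the method, and how far with a solvent around the molecule?

The level is ωB97M-V/def2-TZVP//B3LYP-D3(BJ)/def2-SVP in the gas phase and the energies are given in electronic energy, unless something else is named; a barrier is counted from the reactant at its lowest located minimum.

For this step, the calculation finds a barrier in electronic energy above the reactant at its lowest located minimum at ωB97M-V/def2-TZVP//B3LYP-D3(BJ)/def2-SVP in the gas phase that comes to 41.6 kcal/mol. The starting point of that count is a choice. A second starting point is on offer, and from it the same saddle point carries a barrier in electronic energy above the minimum at the reactant end of the path at ωB97M-V/def2-TZVP//B3LYP-D3(BJ)/def2-SVP in the gas phase that comes to 39.4 kcal/mol.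

Next comes the method, with the structures left alone. With the saddle point and the minima on both sides kept as optimised at B3LYP-D3(BJ)/def2-SVP, the barrier in electronic energy above the reactant at its lowest located minimum in the gas phase comes to 38.2 kcal/mol at B3LYP-D3(BJ)/def2-SVP, 41.7 kcal/mol at M06-2X/6-311+G(d,p), 43.4 kcal/mol at ωB97X-D/def2-SVP and 41.6 kcal/mol at ωB97M-V/def2-TZVP. Two of these can be set against the method that produced the geometries. Going from B3LYP-D3(BJ)/def2-SVP to M06-2X/6-311+G(d,p)//B3LYP-D3(BJ)/def2-SVP, in electronic energy in the gas phase, raises the barrier, counted from the reactant at its lowest located minimum, by 3.5 kcal/mol, and going from B3LYP-D3(BJ)/def2-SVP to ωB97X-D/def2-SVP//B3LYP-D3(BJ)/def2-SVP, in electronic energy in the gas phase, raises the barrier, counted from the reactant at its lowest located minimum, by 5.2 kcal/mol.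

Last comes the medium around the molecule. Going from the gas phase to a conductor-like polarizable continuum model of acetonitrile at B3LYP-D3(BJ)/def2-SVP, in electronic energy, moves the barrier, counted from the reactant at its lowest located minimum, by 0.8 kcal/mol, which counts as about the same, and going from the gas phase to the SMD (solvation model based on density) continuum model of acetonitrile at B3LYP-D3(BJ)/def2-SVP, in electronic energy, moves the barrier, counted from the reactant at its lowest located minimum, by 0.2 kcal/mol, which counts as about the same. Going from the gas phase to a conductor-like polarizable continuum model of toluene at B3LYP-D3(BJ)/def2-SVP, in electronic energy, moves the barrier, counted from the reactant at its lowest located minimum, by 0.4 kcal/mol, which counts as about the same, and going from the gas phase to the SMD (solvation model based on density) continuum model of toluene at B3LYP-D3(BJ)/def2-SVP, in electronic energy, moves the barrier, counted from the reactant at its lowest located minimum, by 0.4 kcal/mol, which counts as about the same.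

That leaves where the step leads, the open chain `C=C(/N=C\OCC)c1ccccc1`. The step has a reaction energy of -5.6 kcal/mol in electronic energy between the minima at the two ends of the path at ωB97M-V/def2-TZVP//B3LYP-D3(BJ)/def2-SVP in the gas phase. The calculation also gives a reaction energy of -10.8 kcal/mol in electronic energy between the minima at the two ends of the path at B3LYP-D3(BJ)/def2-SVP in the gas phase.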